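Every bond of the fused bicycle and of the pyridine stays in place through this step, and start and end are drawn alike: `[CH3:8][c:5]1[c:9]([c:4]2n(n1)c(N(CC)CC)nc(C)[n:3]2)-[c:7]1[c:1]([CH3:10])cc(n[cH:2]1)N(C)C`. No bond forms or breaks: this is the passage of two linked aromatic rings through a common plane. The moving part is C9-C7, which joins the five-membered ring of the bicycle to the pyridine. OrbMol v2 (a neural network potential) yielded both geometries and energies. The bicycle also bears a diethylamino group and a methyl group on its six-membered ring, and the pyridine bears a dimethylamino group, all of them away from the moving part. Of the four atoms beside the axis, C4 belongs to a fused ring, C5 bears a methyl group, C1 bears a methyl group and C2 bears a hydrogen. In the flat form C4 lines up with C2, and C5 with C1.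

The forecaster began with the neighbours on each side of the axis and noted that the two sides were unequal. In the passage at issue it pictured the two methyl groups pressing straight against each other, while H2 sat comfortably toward C4 and N3, perhaps with a faint attraction to the lone pair on N3. It judged that methyl contact to dominate the geometry, and it allowed that the splayed outer bonds of the five-membered ring eased the contact without removing it, leaving bonds to stretch and bend. The opposite passage, with each methyl against a smaller partner, looked noticeably cheaper to it. It still set the passage at issue below the cost in a comparable pair of six-membered rings, with the H2 contact and the ring splay helping a little. For the start it reasoned that the methyl groups and the fused edge held the rings far from coplanar, while some conjugation and the open five-membered geometry kept them a little short of perpendicular.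

The calculation then followed the turn from one form to the other. The potential mimics ωB97M-V/def2-TZVPD. In the form it leaves the twist about C9-C7 is about 60°, at the transition state 0°, in the form it reaches about 60°. For the twist at the start the forecast came to 68°, about 8° too wide. The torsion angle C4-C9-C7-C1 measures 180° in the transition structure. Where C4 passes C2, N3···H2 closes to 2.02 Å in the transition structure. At the transition state, where C5 meets C1, H8···H10 is down to 1.99 Å. C9-C7 runs from 1.47 Å through 1.50 Å in the transition state to 1.47 Å. The angle C9-C7-C1 moves from 123° through 129° in the transition state to 124°.

Gas-phase electronic energy is meant, measured from the starting form, save where noted. The turn costs a 13.3 kcal/mol barrier in electronic energy, set beside 15.4 kcal/mol as the free energy of activation at 298 K (low modes after Grimme). One initial conformer stands behind the barrier. On the barrier in electronic energy the forecaster said 16.0 kcal/mol, which is 2.7 kcal/mol too high. End minus start comes to 0.0 kcal/mol in electronic energy, and the two count as level, and in free energy at 298 K the end lies at 0.2 kcal/mol against the start. The passage with C4 facing C1 was not computed.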